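Let us put the step on the board: `C[C:6]1(C)[O:9][CH:2]=[C:5]1c1ccc([N+](=O)[O-])cc1>>C[C:6](C)=[C:5](c1ccc([N+](=O)[O-])cc1)[CH:2]=[O:9]`. We have one bond to break, O9-C6, and no bond to make between atoms that start apart. Around it the drawing rearranges: O9-C2 rises to a double bond, C5-C6 rises to a double bond, and C2-C5 drops to a single bond. The drawing on the left holds a four-membered ring, and the drawing on the right holds no such ring. C6 carries two methyl groups and C5 carries the nitrophenyl ring on both sides of the arrow.

The step drawn here, read from left to right, is a four-electron ring opening of a 2H-oxete.

We want to know how high the saddle point between these two structures lies. And when we say "the barrier", which number do we mean? How far apart do the numbers for one and the same saddle point lie once we change the kind of energy? Where does the step end, measured from where it began?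

Before any number, we agree on terms: unless something else is named, an energy here is an electronic energy at ωB97M-V/def2-TZVP on geometries from B3LYP-D3(BJ)/def2-SVP in the gas phase, and a barrier is counted from the reactant at its lowest located minimum. In the calculation, the saddle point carries a barrier of 27.6 kcal/mol in electronic energy above the reactant at its lowest located minimum at ωB97M-V/def2-TZVP//B3LYP-D3(BJ)/def2-SVP in the gas phase.

Now we walk through the kinds of energy one at a time, keeping the same saddle point and the same reactant. With zero-point energy included, the computed climb is a barrier of 25.8 kcal/mol in electronic energy with zero-point energy above the reactant at its lowest located minimum at ωB97M-V/def2-TZVP//B3LYP-D3(BJ)/def2-SVP in the gas phase. Going from electronic energy to electronic energy with zero-point energy at B3LYP-D3(BJ)/def2-SVP in the gas phase lowers the barrier, counted from the reactant at its lowest located minimum, by 1.8 kcal/mol. Enthalpy is the next kind, and there the saddle point shows a barrier of 25.8 kcal/mol in enthalpy above the reactant at its lowest located minimum at ωB97M-V/def2-TZVP//B3LYP-D3(BJ)/def2-SVP in the gas phase. Free energy comes after that, where we write down a barrier of 25.8 kcal/mol in free energy (harmonic, 1 atm) above the reactant at its lowest located minimum at ωB97M-V/def2-TZVP//B3LYP-D3(BJ)/def2-SVP in the gas phase.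

The treatment of low modes after Grimme gives each vibration an entropy between that of a harmonic oscillator and that of a free rotor, closer to the rotor the softer the vibration, and it leaves zero-point energy and enthalpy harmonic. Under this treatment, the saddle point shows a barrier of 25.7 kcal/mol in free energy (low modes after Grimme, 1 atm) above the reactant at its lowest located minimum at ωB97M-V/def2-TZVP//B3LYP-D3(BJ)/def2-SVP in the gas phase. Going from electronic energy to free energy (low modes after Grimme, 1 atm) at B3LYP-D3(BJ)/def2-SVP in the gas phase lowers the barrier, counted from the reactant at its lowest located minimum, by 1.9 kcal/mol.

The standard state is the last thing on our list. For the harmonic treatment at the other standard state, we write a barrier of 25.8 kcal/mol in free energy (harmonic, 1 M) above the reactant at its lowest located minimum at ωB97M-V/def2-TZVP//B3LYP-D3(BJ)/def2-SVP in the gas phase. For the treatment of low modes there, we write a barrier of 25.7 kcal/mol in free energy (low modes after Grimme, 1 M) above the reactant at its lowest located minimum at ωB97M-V/def2-TZVP//B3LYP-D3(BJ)/def2-SVP in the gas phase.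

That is the climb, and we turn to the other end of the path. The step ends with a -15.5 kcal/mol reaction energy in electronic energy between the minima at the two ends of the path at ωB97M-V/def2-TZVP//B3LYP-D3(BJ)/def2-SVP in the gas phase. The calculation also shows a -17.4 kcal/mol reaction energy in electronic energy between the minima at the two ends of the path at B3LYP-D3(BJ)/def2-SVP in the gas phase.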